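Let us start with what is drawn on the board. The reactant is `Cc1coc(C)n1`, a five-membered ring, and with labels it is `C[c:7]1[n:6][c:1](C)[cH:3][o:2]1`. C7 carries a methyl group and sits between N6 and O2. C1 carries the other methyl group and sits between N6 and C3. C3 has one hydrogen and is bonded to O2. The product is `C[C:7]1=[N:6][C:1]1(C)[CH:3]=[O:2]`: a three-membered ring made of C7, N6 and C1, with the C3 and O2 pair now hanging off C1 as a formyl group.

Which bonds have to change for that? C7-O2 breaks, which opens the five-membered ring. C7-C1 forms, which closes the three-membered ring across N6. C3-O2 rises to a double bond, giving the carbonyl, and C1-C3 drops to a single bond. The reacting atoms C7, C1, C3 and O2 make up a ring of four atoms at the transition state.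

Before we look at any numbers, we have a forecast made from the structures alone. The forecaster reasoned that the five-membered ring gives up its cyclic stabilisation for a small ring, with only the new carbonyl and the double bond from C7 to N6 as compensation. It thought the step should therefore cost energy overall, and that the transition state should resemble the product. The forecaster pictured the lone pair of N6 feeding into C7 while the bond to oxygen stretches. It expected an open geometry in which C7 has let go of O2 while the link to C1 is still to be made. To the forecaster the path should therefore split into two stages around a single transition state. The forecaster concluded that the barrier should be very large.

Now we walk along the path. Two conventions for the board. For the bonds, the charges are IAO charges and the bond orders are of Wiberg's kind, in the IAO basis. For the heights, energies are given in electronic energy at B3LYP-D3(BJ)/def2-SVP in the gas phase, unless something else is named, and a barrier is counted from the minimum at the reactant end of the path.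

We stop first near the start of the stretch and look at C7 and its two partners: at 25% of the stretch of the path in which the bonds change the electronic energy at B3LYP-D3(BJ)/def2-SVP in the gas phase is 46.4 kcal/mol above the minimum at the reactant end of the path, with C7-C1 at 2.27 Å (bond order 0.13), C7-O2 at 2.04 Å (0.45).

What to watch next is the distance from C7 across the ring to C1, and where the top of the path sits. In the calculation the transition state lies at 72% of the stretch of the path in which the bonds change. On its position, the blind forecast that the transition state would be late holds: judged by how far the bond changes have come, the transition state is late.

How high is that top? The calculation gives a barrier of 81.4 kcal/mol in electronic energy above the minimum at the reactant end of the path at B3LYP-D3(BJ)/def2-SVP in the gas phase. On the same geometries it gives a barrier of 82.5 kcal/mol in electronic energy above the minimum at the reactant end of the path at ωB97M-V/def2-TZVP//B3LYP-D3(BJ)/def2-SVP in the gas phase. Against the number from the structures, the blind forecast of 62.0 kcal/mol for the barrier in electronic energy above the minimum at the reactant end of the path at B3LYP-D3(BJ)/def2-SVP in the gas phase came out 19.4 kcal/mol too low.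

Beyond the top we look at the three-membered ring, close to the product end of the stretch: at 99% of the stretch of the path in which the bonds change the electronic energy at B3LYP-D3(BJ)/def2-SVP in the gas phase is 57.6 kcal/mol above the minimum at the reactant end of the path, with C7-C1 at 1.55 Å (bond order 0.85), C7-O2 at 2.49 Å (0.05).

Do the two bonds at C7 change as one? For the breaking bond, C7-O2 is half changed at 20% of the stretch of the path in which the bonds change. For the forming bond, C7-C1 is half changed at 79% of that stretch. On the sequence, the blind forecast that C7-O2 would change before C7-C1 along the path holds: along the path C7-C1 lags behind C7-O2. On the shape of the whole path, the forecast that the path would run in two stages holds: the path runs in two stages through a single transition state, with no minimum between them.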